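In the nitrone `[CH2:7]=[N+:1]([O-:9])CC`, N1 carries an ethyl group, the oxygen atom O9 and a methylene end, C7, which bears two hydrogens and no further group. N1 has a formal positive charge and O9 a formal negative charge, and C7-N1 is drawn as a double bond. In the alkyne `C[C:6]#[C:2]C(F)F`, a triple bond joins C2 and C6. C2 carries a difluoromethyl group, whose carbon holds two fluorine atoms and one hydrogen, and C6 carries a methyl group. With labels on the reacting atoms, the step is written `CC[N+:1](=[CH2:7])[O-:9].C[C:6]#[C:2]C(F)F>>CC[N:1]1[CH2:7][C:2](C(F)F)=[C:6](C)[O:9]1`. As drawn, from left to right, this step is a 1,3-dipolar cycloaddition of a nitrone to an alkyne.

Two bonds form. C7-C2 is the new bond from the methylene end of the nitrone to the alkyne carbon that bears the difluoromethyl group. O9-C6 is the new bond from the oxygen to the alkyne carbon that bears the methyl group. The opposite pairing, C7 with C6 and O9 with C2, places these two groups the other way round and gives a different product, so it is a different step from the one drawn. As drawn, no bond breaks outright. C7-N1 drops to a single bond. C2-C6, a triple bond in the alkyne, stands as a double bond in the product. N1-O9 is drawn as a single bond on both sides. The product `CC[N:1]1[CH2:7][C:2](C(F)F)=[C:6](C)[O:9]1` holds a five-membered ring, with the sequence N1, C7, C2, C6, O9 and a bond from O9 back to N1, and it carries no formal charges. The ethyl group remains on N1, the difluoromethyl group on C2 and the methyl group on C6, while C7 is a ring methylene between N1 and C2. At the saddle point the reacting atoms form a ring of five atoms.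

At B3LYP-D3(BJ)/def2-SVP in the gas phase: electronic energies, counted from the complex of the two partners; a bond's progress is the share made of its change in Wiberg bond order between the path's two ends. The step has a barrier of 14.7 kcal/mol and a reaction energy of -43.2 kcal/mol. The saddle point has C7-C2 at 2.19 Å (bond order 0.33) and O9-C6 at 2.12 Å (bond order 0.30). 31%: so far, on the mean, the two forming bonds have come at the saddle point; over 258 steps of the class, computed alike, the median is 31%, and the middle eight tenths run from 28% to 33%: this step lies inside that span. Cut in two at their median reaction energy, -43.2 kcal/mol, these steps part so: the more downhill half has its saddle points at a median of 29%, the other half at 32%: in this class the bonds have come less far at the saddle points of the more downhill steps; this step is of the more downhill half. Its class beside two others computed alike, in the order of their median reaction energies; each gives that median and the median of how far the bonds have come at the saddle points: this step's class, 258 steps: -43.2 kcal/mol, 31%; an uncatalysed four-centre hydrosilylation of carbon dioxide, 44 steps: -12.1 kcal/mol, 49%; a loss of carbon monoxide from a furan-2,3-dione to an alpha-oxoketene, 328 steps: +19.0 kcal/mol, 68%. On a next step of this step's class allow for 3 points to either side of the class's median: eight of ten or more of its steps lie within that; less far the more downhill that next step is.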